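Start with what you can read off the drawing: `C=C[O-:3].Cl[C:1]1=[CH:6]CCC[C:8]1=[O:5]>>C=C[O:3][C@H:6]1CCC[C:8]([O-:5])=[C:1]1Cl`. In the ring, C1 carries a chlorine atom and stands next to the carbonyl carbon C8, which holds O5. C1 is doubly bonded to C6, and C6 carries one hydrogen and is joined to a methylene group of the ring. In the other molecule, O3 carries the negative charge and sits on a vinyl group.

Now read across the arrow. O3-C6 forms as a new bond. C6-C1 drops to a single bond, C1-C8 rises to a double bond, and C8-O5 drops to a single bond. The negative charge ends up on O5, and the chlorine stays on C1.

The step drawn here, read from left to right, is a conjugate addition to an unsaturated carbonyl compound.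

How high is the barrier of this step? And which number do you mean by that, when one saddle point can be quoted in several ways, all correct? What changes if you count from another starting point, and what changes with each kind of energy? Let us settle the convention: unless something else is named, an energy here is an electronic energy at ωB97M-V/def2-TZVP on geometries from B3LYP-D3(BJ)/ma-def2-SVP (with p functions on hydrogen) in a conductor-like polarizable continuum model of dimethyl sulfoxide, and a barrier is counted from the separated molecules; the geometries were optimised in that medium too.

On that footing the step has a barrier in electronic energy above the separated molecules at ωB97M-V/def2-TZVP//B3LYP-D3(BJ)/ma-def2-SVP (with p functions on hydrogen) in a conductor-like polarizable continuum model of dimethyl sulfoxide that comes to 1.9 kcal/mol. What if you count from the complex of the two partners? The same saddle point then shows a barrier in electronic energy above the complex of the two partners at ωB97M-V/def2-TZVP//B3LYP-D3(BJ)/ma-def2-SVP (with p functions on hydrogen) in a conductor-like polarizable continuum model of dimethyl sulfoxide that comes to 5.7 kcal/mol.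

Now walk through the kinds of energy, starting from the bare electronic energy. Zero-point energy is the vibrational energy that a molecule keeps even in its lowest vibrational state. What does it do here? Going from electronic energy to electronic energy with zero-point energy at B3LYP-D3(BJ)/ma-def2-SVP (with p functions on hydrogen) in a conductor-like polarizable continuum model of dimethyl sulfoxide raises the barrier, counted from the separated molecules, by 1.6 kcal/mol. With that term in place the step shows a barrier in electronic energy with zero-point energy above the separated molecules at ωB97M-V/def2-TZVP//B3LYP-D3(BJ)/ma-def2-SVP (with p functions on hydrogen) in a conductor-like polarizable continuum model of dimethyl sulfoxide that comes to 3.5 kcal/mol.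

What does the next term do to the number? Going from electronic energy to enthalpy at B3LYP-D3(BJ)/ma-def2-SVP (with p functions on hydrogen) in a conductor-like polarizable continuum model of dimethyl sulfoxide raises the barrier, counted from the separated molecules, by 1.3 kcal/mol. The step now has a barrier in enthalpy above the separated molecules at ωB97M-V/def2-TZVP//B3LYP-D3(BJ)/ma-def2-SVP (with p functions on hydrogen) in a conductor-like polarizable continuum model of dimethyl sulfoxide that comes to 3.2 kcal/mol.

What about free energy, the quantity you reach next? With all modes taken harmonically, the step has a barrier in free energy (harmonic, 1 atm) above the separated molecules at ωB97M-V/def2-TZVP//B3LYP-D3(BJ)/ma-def2-SVP (with p functions on hydrogen) in a conductor-like polarizable continuum model of dimethyl sulfoxide that comes to 15.0 kcal/mol. And the low modes? Treat them after Grimme and you get a barrier in free energy (low modes after Grimme, 1 atm) above the separated molecules at ωB97M-V/def2-TZVP//B3LYP-D3(BJ)/ma-def2-SVP (with p functions on hydrogen) in a conductor-like polarizable continuum model of dimethyl sulfoxide that comes to 15.7 kcal/mol.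

Last comes the standard state, which you can ask about for both treatments. The harmonic treatment gives a barrier in free energy (harmonic, 1 M) above the separated molecules at ωB97M-V/def2-TZVP//B3LYP-D3(BJ)/ma-def2-SVP (with p functions on hydrogen) in a conductor-like polarizable continuum model of dimethyl sulfoxide that comes to 13.1 kcal/mol. The treatment after Grimme gives a barrier in free energy (low modes after Grimme, 1 M) above the separated molecules at ωB97M-V/def2-TZVP//B3LYP-D3(BJ)/ma-def2-SVP (with p functions on hydrogen) in a conductor-like polarizable continuum model of dimethyl sulfoxide that comes to 13.8 kcal/mol.

Where does the step lead? The step shows a -1.3 kcal/mol reaction energy in electronic energy between the minima at the two ends of the path at B3LYP-D3(BJ)/ma-def2-SVP (with p functions on hydrogen) in a conductor-like polarizable continuum model of dimethyl sulfoxide. The step has a -3.4 kcal/mol reaction energy in electronic energy between the minima at the two ends of the path at ωB97M-V/def2-TZVP//B3LYP-D3(BJ)/ma-def2-SVP (with p functions on hydrogen) in a conductor-like polarizable continuum model of dimethyl sulfoxide.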